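Bonds to make and break, named by the atom labels, come straight off the drawing: `O=C1CC[N+:5](=[CH2:7])[N-:4]1.C[C:6]#[C:2]c1cccc(F)c1>>C[C:6]1=[C:2](c2cccc(F)c2)[CH2:7][N:5]2CCC(=O)[N:4]21`. The step drawn here, read from left to right, is a 1,3-dipolar cycloaddition of an azomethine imine to an alkyne. Two bonds form, C7-C2 and N4-C6, and each joins one molecule to the other. C7-N5 drops to a single bond. C2-C6 drops to a double bond.

Left side, the azomethine imine: a five-membered ring of two nitrogens, two methylene carbons and a carbonyl carbon, neutral overall but drawn with two opposite formal charges. N5 carries the plus charge and holds C7, a methylene carbon outside the ring with two hydrogens. N4 carries the minus charge and is bonded to N5 and to the carbonyl carbon.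

The other molecule is an alkyne with a substituent at each end. C6 bears a methyl group. C2 bears a phenyl ring with a fluorine meta to the alkyne.

Right side: one neutral molecule with no formal charges, a bicycle of two five-membered rings that share the nitrogen-nitrogen bond. The new ring runs through N4, N5, C7, C2 and C6. Note the orientation as drawn: C7 binds the alkyne carbon with the aryl ring, and N4 binds the alkyne carbon with the methyl group. C7 is now a ring methylene between N5 and C2, and N4 stands on the alkene carbon C6 as well as on the carbonyl carbon.

Each reaction energy is taken between the separate, relaxed molecules of the two sides; all energies are electronic energies in the gas phase; both levels are run on one set of geometries, from B3LYP-D3(BJ)/def2-SVP. For this step the calculation gives a reaction energy of -60.9 kcal/mol at B3LYP-D3(BJ)/def2-SVP and of -51.0 kcal/mol at B3LYP-D3(BJ)/def2-TZVP: a shift of +9.9 kcal/mol. For this class (448 counted steps), the median shift is +9.2 kcal/mol and eight of ten fall between +8.2 kcal/mol and +10.2 kcal/mol; among those counted, this step lies inside that span. On a further step of the class, the reaction energy at B3LYP-D3(BJ)/def2-TZVP is estimated as the one at B3LYP-D3(BJ)/def2-SVP plus 9.2 kcal/mol, give or take 1.0 kcal/mol, as far as that span reaches from the median; the margin is on the shift between the two levels alone, not on how accurate either level is. For this step the rule yields -60.9 kcal/mol plus 9.2 kcal/mol, that is -51.7 kcal/mol, where B3LYP-D3(BJ)/def2-TZVP gives -51.0 kcal/mol, a gap of 0.7 kcal/mol, inside the margin; the rule aside, 9.9 kcal/mol separates the value at B3LYP-D3(BJ)/def2-SVP from the value at B3LYP-D3(BJ)/def2-TZVP.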